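`C1COC([S@:7]([S:9][CH3:2])=[O:6])O1>>[CH2:2]=[S:9].C1COC([S:7][OH:6])O1`

`Brc1ccc([S@:7]([S:9][CH3:2])=[O:6])cc1>>[CH2:2]=[S:9].Brc1ccc([S:7][OH:6])cc1`

Taken from left to right as drawn, the one reaction is a syn elimination of a thiosulfinate over five centres, giving a thiocarbonyl compound and a sulfenic acid and so is the other.

The 1,3-dioxolan-2-yl member and the 4-bromophenyl member each have one molecule on the left-hand side, with the same chain of reacting atoms: the methyl carbon C2, which carries H2, is bonded to S9, S9 to S7, and S7 to O6 by a drawn double bond. Each right-hand side holds two molecules. One is the same thiocarbonyl compound in both reactions, made up of C2 and S9; the other is a sulfenic acid, in which a single bond joins S7 to O6 and O6 carries the former H2. The right-hand side has the new bond H2-O6. H2-C2 and S9-S7 are gone, and C2-S9 rises to a double bond. The one group that is changed stands directly on S7, an atom whose bonds change. In the 1,3-dioxolan-2-yl member it is a saturated five-membered ring, joined to S7 through the ring carbon that lies between its two oxygen atoms. In the 4-bromophenyl member it is a benzene ring joined to S7 through one ring carbon, with the bromine atom further off, on the opposite ring carbon. On the right-hand side the group sits on S7 of the sulfenic acid.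

Right-hand side less left-hand side, taken between the separate, relaxed molecules of the two sides: that is either member's reaction energy; the same structures, those optimised at B3LYP-D3(BJ)/def2-SVP, are used at both levels; reaction energies are ranked with their signs, the more negative being the lower, and not ranked at 1.0 kcal/mol or less apart; gas phase and electronic energy are common to the four reaction energies. At B3LYP-D3(BJ)/def2-SVP the 1,3-dioxolan-2-yl member shows a reaction energy of 23.0 kcal/mol, the 4-bromophenyl member one of 20.7 kcal/mol: the 4-bromophenyl member is lower in reaction energy by 2.3 kcal/mol. Taken at ωB97M-V/def2-TZVP, the reaction energy is 25.8 kcal/mol in the 1,3-dioxolan-2-yl member's case and 26.1 kcal/mol in the 4-bromophenyl member's: too close to call, the difference being 0.3 kcal/mol. The difference, the 4-bromophenyl member's reaction energy less the 1,3-dioxolan-2-yl member's, is what a formal exchange would cost or give: the 4-bromophenyl member's reaction forwards together with the 1,3-dioxolan-2-yl member's backwards. Between B3LYP-D3(BJ)/def2-SVP and ωB97M-V/def2-TZVP the shifts in reaction energy are +2.8 kcal/mol for the 1,3-dioxolan-2-yl member, +5.4 kcal/mol for the 4-bromophenyl member; that takes the difference from -2.3 kcal/mol to +0.3 kcal/mol: a change of 2.6 kcal/mol. For 64 pairs from 51 reactions of the class, 1.2 kcal/mol is the median size of a difference's change, 5.1 kcal/mol that of a reaction energy's shift; in eight pairs out of ten the change is 2.0 kcal/mol or less; ranking is possible at B3LYP-D3(BJ)/def2-SVP for 52 pairs: at ωB97M-V/def2-TZVP the ranking comes out the same in 40, opposite in none, too close to call in 12; this pair was itself counted. If the pair is a new one of this class, no correction is applied: the difference at B3LYP-D3(BJ)/def2-SVP is taken over at ωB97M-V/def2-TZVP, and eight times out of ten that misses by 2.0 kcal/mol or less; in 40 of the 52 ranked pairs the lower member stays the same; one reaction energy alone shifts by 5.1 kcal/mol in the median, at least double the 1.2 kcal/mol of a difference; whether either level is right in itself, these counts do not say. This pair's own difference changes by 2.6 kcal/mol between the two settings, outside the rule's 2.0 kcal/mol; at B3LYP-D3(BJ)/def2-SVP the lower reaction energy belongs to the 4-bromophenyl member; at ωB97M-V/def2-TZVP the call is too close.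

How often such an estimate holds was counted on some computed cases of the class; for further cases it may hold less often.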